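The forecaster thought of a trade on seeing `C=C(C)C(C)=O` beside `CC(C)C`. It reasoned that one carbon-carbon double bond would be given up and another of the same substitution would be made. It expected the two sides to lie close in energy, and from that it expected a central transition state.

What do the drawn structures require? In the labelled reaction `CC(=O)[C:9](C)=[CH2:4].C[CH:7](C)[CH3:8]>>C[C:7](C)=[CH2:8].CC(=O)[CH:9](C)[CH3:4]`, C7 carries H7 and its neighbour C8 carries H8. H7-C9 forms and H8-C4 forms, while C7-H7 breaks and C8-H8 breaks. C7-C8 rises to a double bond, and C9-C4 drops to a single bond. The products are `C=C(C)C` and `CC(=O)C(C)C`. The reacting atoms form a ring of six atoms at the saddle point.

How high would the barrier be? The forecaster reasoned that two strong bonds to hydrogen would have to be stretched at once with little in return. It thought that the acetyl group would make C4 the electrophilic end of the acceptor. It judged the orientation mismatched, since the tertiary hydrogen would go to C9 and the methyl hydrogen to C4. The forecaster expected some help from a weak tertiary bond to hydrogen and from the conjugated acceptor.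

How long would the changing bonds be? The forecaster assumed that the weaker C7-H7 bond would give sooner than the primary C8-H8 bond. It pictured H7 fairly close to C9 at the saddle point. It expected C8-H8 to be stretched only a little there.

The RGD1 data set gives the saddle point and the energies: electronic energies at B3LYP-D3/TZVP in the gas phase, each side as the set optimised it, each molecule on its own. Ours, on the set's geometries, are the bond orders (Wiberg, IAO basis) and the IAO charges, at B3LYP-D3(BJ)/def2-SVP. The set assigned the saddle point to this reaction with a trained classifier, and it reports no path followed from it at a DFT level.

Where does H7 stand between its two carbons? The optimised saddle point has H7-C9 measuring 1.52 Å at the transition state and C7-H7 measuring 1.27 Å. On the forming bond, the forecast of 1.35 Å for H7-C9 is 0.17 Å shorter than the calculated value.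

Where does H8 stand? The same structure shows C8-H8 measuring 1.51 Å and H8-C4 measuring 1.25 Å. The forecast of 1.33 Å for C8-H8 is 0.18 Å shorter than the calculated value.

How do the bond orders describe the four bonds to hydrogen? For the forming pair, the bond order of H8-C4 at the transition state, 0.61, is larger than that of H7-C9, 0.33. For the breaking pair, the bond order of C8-H8 at the transition state, 0.35, is smaller than that of C7-H7, 0.57. The two carbon-carbon bonds of the ring come with a C7-C8 bond order of 1.30 at the transition state and a C9-C4 bond order of 1.25.

How far has each bond come? On the H8 side, C8-H8 has made 64% of its change in bond order, and H8-C4 has made 63% of its change in bond order. On the H7 side, C7-H7 has made 40% of its change in bond order, and H7-C9 has made 36% of its change in bond order. Between the two breaking bonds, C8-H8 is further along than C7-H7 at the transition state. The forecaster's guess that C7-H7 would give sooner does not hold. The evenness of the six changes is expressed by a synchronicity of 0.83 at the transition state. On average the four forming and breaking bonds stand at 50% of their change in bond order at the transition state. As for the position of the saddle point, the blind forecast that the transition state would be central holds: the transition state is central.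

How do the two sides compare in energy? The data set's energies yield a reaction energy that comes to 1.2 kcal/mol. The way back has a reverse barrier of 43.5 kcal/mol above the separate products.

How high is the forward climb? In the calculation it is a barrier of 44.7 kcal/mol above the separate reactants. Against this number, the blind forecast of 62.0 kcal/mol for the barrier lies 17.3 kcal/mol over the calculated value.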